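Let me read the drawing: `CC(=O)[C@@H]1C[N:8]([Si:1](C)(C)C)[C:5]1=[O:6]>>CC(=O)[C@@H]1C[N:8]=[C:5]1[O:6][Si:1](C)(C)C`. I start on the left. N8 is a ring nitrogen and it carries a trimethylsilyl group, with Si1 bound to N8 and three methyl groups on Si1. C5 stands next to N8 in the ring and carries O6 as a carbonyl oxygen. The ring has four atoms. An acetyl group sits on the ring carbon next to C5, and a methylene group links that carbon to N8. N8 and O6 are both bound to C5, so the two ends of the change are joined through C5. Now the right side. Si1 sits on O6, and N8 carries no silicon. That fixes my bond list. Si1-O6 forms and Si1-N8 breaks. N8-C5 rises to a double bond, and C5-O6 drops to a single bond. The acetyl group is drawn alike on both sides, so I set it aside. As drawn, from left to right, this step is a 1,3-shift of a silyl group from nitrogen to oxygen.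

Now the expectations from the structures alone. The forecaster pictured silicon bridged between N8 and O6 at the transition state. The forecaster reasoned that silicon would readily expand its coordination there. The forecaster expected the new bond to O6 to build up in step with the loss of the bond to N8. One concerted stage should carry the whole change, with no discrete intermediate. The transition state should lie near the middle of the path. The forecaster also guessed a value for the barrier from the structures.

I commit to the numbers now. I need one convention in place: energies are given in electronic energy at B3LYP-D3(BJ)/def2-SVP in the gas phase, unless something else is named, and a barrier is counted from the minimum at the reactant end of the path. And for the bonds, bond orders are Wiberg bond orders in the IAO basis.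

I put my eye on Si1, O6 and N8: at 2% of the stretch of the path in which the bonds change the electronic energy at B3LYP-D3(BJ)/def2-SVP in the gas phase is 16.6 kcal/mol above the minimum at the reactant end of the path, with Si1-O6 at 2.76 Å (bond order 0.03), Si1-N8 at 1.86 Å (0.72).

Now the top of the climb. Where does the transition state lie? The transition state lies at 50% of the stretch of the path in which the bonds change. The blind forecast that the transition state would be central holds: judged by how far the bond changes have come, the transition state is central.

How high does it stand? The calculation gives a 41.1 kcal/mol barrier in electronic energy above the minimum at the reactant end of the path at B3LYP-D3(BJ)/def2-SVP in the gas phase. Beside that figure stands a 37.0 kcal/mol barrier in electronic energy above the minimum at the reactant end of the path at ωB97M-V/def2-TZVP//B3LYP-D3(BJ)/def2-SVP in the gas phase. The blind forecast of 28.0 kcal/mol for the barrier in electronic energy above the minimum at the reactant end of the path at B3LYP-D3(BJ)/def2-SVP in the gas phase came out 13.1 kcal/mol too low.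

Do the two bonds at Si1 change together or one after the other? The blind forecast that the two bonds would change together along the path holds: along the path Si1-O6 and Si1-N8 change together. Si1-O6 is half changed at 49% of the stretch of the path in which the bonds change, and Si1-N8 is half changed at 51% of that stretch.

And the shape of the path? The blind forecast that the path would run in one stage holds: the path has a single stage.

I check Si1-O6 and Si1-N8 again: at 75% of the stretch of the path in which the bonds change the electronic energy at B3LYP-D3(BJ)/def2-SVP in the gas phase is 34.3 kcal/mol above the minimum at the reactant end of the path, with Si1-O6 at 1.87 Å (bond order 0.55), Si1-N8 at 2.43 Å (0.17).

At 75% of that stretch the path is not yet at its end: the energy there lies 19.8 kcal/mol above the minimum at the product end of the path. The step has a reaction energy of 14.5 kcal/mol in electronic energy between the minima at the two ends of the path at B3LYP-D3(BJ)/def2-SVP in the gas phase.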